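At the reactant end of the path, before any bond has started to change, the reaction stands as drawn: `C[C:8](=O)[O:2]/[C:3](C)=[C:9](/CC#N)[C:5](C(F)(F)F)=[O:1]>>C[C:8](=O)[O:1]/[C:5](C(F)(F)F)=[C:9](/CC#N)[C:3](C)=[O:2]`.

As drawn, from left to right, this step is a 1,5-shift of an acyl group between the two oxygens of an enol ester of a 1,3-dicarbonyl compound.

What does the reactant hold? The molecule `C[C:8](=O)[O:2]/[C:3](C)=[C:9](/CC#N)[C:5](=[O:1])C(F)(F)F` is built on a chain of three carbons, C3, C9 and C5. C3 and C9 share a double bond. C3 carries a methyl group and O2, and O2 carries the acetyl group through C8. C5 carries the trifluoromethyl group and is doubly bonded to O1. So O2 is the ester oxygen, singly bonded to both C3 and C8, and O1 is the oxygen of a ketone carbonyl.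

What else stands at the reacting atoms? C9, the middle carbon of the chain, is bonded to C3 and C5 and carries a cyanomethyl group: a methylene end bearing the cyano group. C8 carries its own methyl group and a doubly bonded oxygen. The cyanomethyl group and both methyl groups stay where they are, as does the trifluoromethyl group.

Which bonds are made and lost outright? The acetyl group moves from one oxygen of the chain to the other. O1-C8 forms and O2-C8 breaks. These are the two bonds that appear or vanish in the drawing, and C8 is the atom they share.

What happens along the chain between the two oxygens? Four bonds change their order. C3-O2 rises to a double bond, so O2 becomes a carbonyl oxygen on C3. C9-C3 drops to a single bond. C5-C9 rises to a double bond. O1-C5 drops to a single bond.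

What stands at the other end? The product `C[C:8](=O)[O:1]/[C:5](=[C:9](/CC#N)[C:3](C)=[O:2])C(F)(F)F` holds the same atoms and the same groups, so it is an isomer of the reactant. The acetyl group now sits on O1, and O1 sits on C5. C5 is the enol carbon, doubly bonded to C9, and it still bears the trifluoromethyl group. C3 is the ketone carbon and still bears its methyl group. In the reactant the enol carbon bears the methyl group; in the product it bears the trifluoromethyl group.

At B3LYP-D3(BJ)/def2-SVP in the gas phase: electronic energies, counted from the minimum at the reactant end of the path; a bond's progress is the share made of its change in Wiberg bond order between the path's two ends. The step has a barrier of 11.9 kcal/mol and a reaction energy of +1.0 kcal/mol. The saddle point has O1-C8 at 1.77 Å (bond order 0.43) and O2-C8 at 1.79 Å (bond order 0.42).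

On the mean the two forming and breaking bonds have come 51% of their way at the saddle point; the 73 steps of its class computed alike show a median of 50%, eight of ten between 49% and 51%: this step lies at the upper edge of that span, within a point of its end. These steps split at their median reaction energy, +0.3 kcal/mol: the half with the lower reaction energies has its saddle points at a median of 50%, the other half at 51%: within a point of each other: in this class the two halves do not part; this step is of the half with the higher reaction energies. Its class beside two others computed alike, in the order of their median reaction energies; each gives that median and the median of how far the bonds have come at the saddle points: 149 steps of the kind a 1,3-dipolar cycloaddition of a nitrile imine to an alkyne: -107.9 kcal/mol, 15%; 37 steps of the kind a transfer of two hydrogens from formic acid to an imine, drawn as one step: -17.3 kcal/mol, 50%; this step's own class, 73 steps: +0.3 kcal/mol, 50%. Within one point of the median of this step's class: there lie eight of ten or more of its steps, and so much a next step of the class has to allow for.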